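`[BH3-:8][NH3+:5].Fc1cc(F)cc([N:1]=[CH2:7])c1>>[BH2:8][NH2:5].Fc1cc(F)cc([NH:1][CH3:7])c1`

`[BH3-:8][NH3+:5].FC(F)(F)c1cccc([N:1]=[CH2:7])c1>>[BH2:8][NH2:5].FC(F)(F)c1cccc([NH:1][CH3:7])c1`

As drawn, from left to right, either reaction is a transfer of two hydrogens from an amine borane to an imine.

Same in both: the amine borane, with B8 joined to N5, H8 on boron and H5 on nitrogen, drawn with a formal minus on B8 and a formal plus on N5. Same too is the reacting part of the imine: a methylene end, C7, double-bonded to N1, with N1 carrying an aryl ring. In the 3,5-difluorophenyl member and the 3-(trifluoromethyl)phenyl member alike, two bonds form and two break: H5-N5 breaks and H5-N1 forms, B8-H8 breaks and H8-C7 forms. C7-N1 drops to a single bond.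

The one change is on the ring. The 3,5-difluorophenyl member has a fluorine on each of the two ring carbons meta to the carbon bonded to N1. The 3-(trifluoromethyl)phenyl member has one trifluoromethyl group on such a carbon and hydrogen on the other. The changed group stands further off from the reacting atoms: neither on N1 nor next to it.

Products: aminoborane, with B8 and N5 each carrying two hydrogens and the formal charges gone, and a secondary amine, where N1 bears the former H5, the ring and a methyl group built from C7 and the former H8.

Two barriers that lie 1.0 kcal/mol or less apart count as too close to call; both levels use one set of geometries, optimised at B3LYP-D3(BJ)/def2-SVP; the zero of both barriers is the separated molecules; the numbers compared are electronic energies in the gas phase.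

For the 3,5-difluorophenyl member the barrier at M06-2X/def2-TZVP is 4.8 kcal/mol, for the 3-(trifluoromethyl)phenyl member it is 6.6 kcal/mol; between the two lies a gap of 1.8 kcal/mol, the 3,5-difluorophenyl member being the lower.

At ωB97M-V/def2-TZVP one finds a barrier of 7.2 kcal/mol for the 3,5-difluorophenyl member and of 8.7 kcal/mol for the 3-(trifluoromethyl)phenyl member: the 3,5-difluorophenyl member has the lower barrier, by 1.5 kcal/mol.

Between M06-2X/def2-TZVP and ωB97M-V/def2-TZVP the two barriers move by +2.4 kcal/mol (the 3,5-difluorophenyl member) and +2.1 kcal/mol (the 3-(trifluoromethyl)phenyl member); the gap between the two, counted as the 3-(trifluoromethyl)phenyl member's barrier less the 3,5-difluorophenyl member's, changes from +1.8 kcal/mol to +1.5 kcal/mol, by 0.3 kcal/mol.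

For the 148 pairs counted in this class, which 122 reactions make up, a barrier's move has a median size of 1.8 kcal/mol, a gap's move one of 0.3 kcal/mol, and eight of ten gaps move by no more than 0.6 kcal/mol; counted over the 90 pairs whose gap is called at M06-2X/def2-TZVP: the same order at ωB97M-V/def2-TZVP in 80, the other order in none, too close to call in 10; this pair is among those counted.

Turning to a further pair of the class, the estimate of the gap at ωB97M-V/def2-TZVP is the gap at M06-2X/def2-TZVP, to within 0.6 kcal/mol in eight cases of ten; a single barrier is another matter: its median move, 1.8 kcal/mol, is at least twice the gap's, 0.3 kcal/mol; these numbers leave aside how near either level comes to the truth.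

This pair's gap moves by 0.3 kcal/mol, within the allowance of 0.6 kcal/mol; and the order stands: the lower barrier is the 3,5-difluorophenyl member's at M06-2X/def2-TZVP and at ωB97M-V/def2-TZVP.

How often such an estimate holds was counted on some computed cases of the class; for further cases it may hold less often.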